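How high is the barrier to closing a new five-membered ring between the alkene of this substrate and a cyclohexyl nitrile oxide?

The step as drawn: `C(CC[C@@]1(C(=C(C)C(=O)S1)O)C)C[CH:5]=[CH2:4].[O-:2][N+:8]#[C:3]C1CCCCC1>>C1(CCCCC1)[C:3]1=[N:8][O:2][C@H:5](CCCC[C@]2(C)C(=C(C(=O)S2)C)O)[CH2:4]1`

In kind, the step is a cycloaddition of a nitrile oxide to a terminal alkene.

Which bonds have to form? In the substrate, C4 is the methylene end of the alkene and C5 is its inner carbon. A chain of four methylene groups links C5 to a ring carbon that also bears a methyl group and a sulfur atom. In the nitrile oxide, C3 carries the cyclohexyl group and is triple-bonded to N8, and N8 is bonded to O2. N8 bears the formal positive charge and O2 the negative one. Two bonds form, C4-C3 and C5-O2, so a ring closes through C5, C4, C3, N8 and O2. In the product, C4-C5 is drawn as a single bond and C3-N8 as a double bond.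

The two alkene carbons differ: C4 carries two hydrogens, while C5 carries one hydrogen and the chain. How long is each new bond at the transition state? The transition state has C4-C3 of length 2.18 Å and C5-O2 at 2.29 Å. Set beside these stand a C4-C3 distance of 1.51 Å at the path's end and a C5-O2 distance of 1.45 Å at the end of the path.

What do the bonds look like in terms of order? Here, bond orders (Wiberg) and charges are from GFN2-xTB. The two forming bonds show a C4-C3 bond order of 0.27 at the saddle point and a C5-O2 bond order of 0.19. Within the alkene and the nitrile oxide stand a C4-C5 bond order of 1.69, a C3-N8 bond order of 2.11 and an N8-O2 bond order of 1.36.

Which partner gives electrons to the other? In the calculation, the substrate has given up electron density at the saddle point, and the cyclohexyl nitrile oxide has taken up electron density at the transition state.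

That leaves the opening question, and then the energy of the whole step. For the energies, counting starts at the partners' complex, in gas-phase electronic energy. OrbMol v2 (a neural network potential) supplied the geometries and energies. The potential was built to copy ωB97M-V with def2-TZVPD. Energies and geometries both carry a correction from a small network taught on like steps at the potential's target DFT level. The computation finds a barrier that comes to 19.0 kcal/mol. Only one starting arrangement and conformer of the partners was followed.

Where does the step finish? The two sides of the step differ by an energy change of -44.1 kcal/mol between the path's two minima.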